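The bonds to be made and broken stand in the reaction as drawn, `FC(F)(F)O[c:5]1[c:3]([O:4][CH2:13][CH:9]=[CH2:2])[cH:10][cH:12][cH:8][cH:1]1>>FC(F)(F)O[C@@:5]1([CH2:2][CH:9]=[CH2:13])[C:3](=[O:4])[CH:10]=[CH:12][CH:8]=[CH:1]1`: C5-C2 forms and O4-C13 breaks. In the reactant a six-membered carbon ring carries two neighbouring oxygen substituents, the allyl ether oxygen O4 on C3 and the trifluoromethoxy group on C5. The allyl chain runs from O4 through C13 and C9 to the terminal carbon C2, which holds the double bond to C9. The new bond therefore joins the terminal carbon of that chain to a ring carbon next to C3. That ring carbon, C5, bears the trifluoromethoxy group and no hydrogen; C10, the other neighbour of C3, bears a hydrogen and takes on no chain in the reaction as drawn.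

The remaining bonds can be read around the structures. O4 stays on C3, and C3-O4 rises to a double bond, the ketone of the product. In the chain, C13-C9 rises to a double bond and C9-C2 drops to a single bond, so the chain is attached through C2 and ends in the methylene carbon C13. The ring bonds change as well: C5-C3 and C1-C5 drop to single bonds at the carbon that takes the chain. C3-C10 and C12-C8 drop to single bonds, and C10-C12 and C8-C1 rise to double bonds. What is left is a six-membered ring with a ketone at C3 and two carbon-carbon double bonds, and C5 holds both the trifluoromethoxy group and the allyl chain. All of these changes belong to the same step, and at its saddle point the ring of reacting atoms, C5, C3, O4, C13, C9 and C2, has the shape of a chair. How high is that saddle point?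

Energies are electronic, at B3LYP-D3(BJ)/def2-SVP; the barrier is counted from the minimum at the reactant end of the path; each number in a solvent rests on single points at the gas-phase geometries and is set against the gas phase; 0.5 kcal/mol or less counts as about the same. For this rearrangement the calculation finds a barrier of 32.5 kcal/mol in the gas phase. In the conductor-like model acetonitrile lowers the barrier by 1.9 kcal/mol and toluene lowers it by 1.0 kcal/mol. In SMD acetonitrile lowers the barrier by 1.7 kcal/mol and toluene lowers it by 0.8 kcal/mol. For each solvent the two continuum models, the conductor-like one and SMD, give barriers within 0.5 kcal/mol of each other. The charges are IAO charges. The labelled atoms are C1, C3, C5, C8, C10 and C12 of the ring, O4 of the ether and C2, C9 and C13 of the allyl chain, and the bonds that change at them are C5-C2, which forms, O4-C13, which breaks, C3-O4, C13-C9, C10-C12 and C8-C1, each of which rises to a double bond, and C5-C3, C9-C2, C1-C5, C3-C10 and C12-C8, each of which drops to a single bond. At the transition state the labelled atoms bear 0.22 e more charge, signs aside, than at the reactant end of the path. Of every 100 steps computed alike whose labelled atoms bear over 0.10 e more charge, signs aside, at the transition state, acetonitrile in the conductor-like model lowers the barrier in 64, leaves it about the same in 20 and raises it in 16: this step is one of the 64 with the lower barrier; in SMD acetonitrile lowers this step's barrier.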